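The question is how high the barrier of the reaction `FC(F)(F)c1ccc([N:3]=[N+:8]=[N-:7])cc1.c1cc([C:5]#[CH:9])ccn1>>FC(F)(F)c1ccc(-[n:3]2[n:8][n:7][cH:9][c:5]2-c2ccncc2)cc1` stands, how long the two new bonds are at the transition state, and where on the path that transition state lies.

The first thought on seeing the structures was that the trifluoromethyl group on the aryl ring should make the azide electron-poor. The forecaster reasoned that the pyridine ring would draw electron density from the alkyne as well. The forecaster concluded that neither molecule would be a strong donor. It expected a slow reaction with a barrier to match.

The two new bonds were the next matter. The aryl group on N3 would come to stand next to the pyridine ring on C5, and that should keep N3-C5 long at the saddle point. The forecaster mistook N7 for the more nucleophilic end of the azide, which is in fact the aryl-bearing N3. It thought C9 to be the less encumbered and somewhat more electrophilic end of the alkyne. It expected N7-C9 to be noticeably shorter than N3-C5 at the saddle point. Both bonds should stay long compared with their final values. The azide and the alkyne should be only slightly bent at that point. The forecaster concluded that the transition state would be central.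

As drawn, from left to right, this step is a 1,3-dipolar cycloaddition of an azide to an alkyne.

Partner A is `[N-:7]=[N+:8]=[N:3]c1ccc(C(F)(F)F)cc1`, which bears N3, N7 and N8, and partner B is `[CH:9]#[C:5]c1ccncc1`, which bears C5 and C9. N3 is the azide nitrogen that bears the aryl ring, N8 is the middle nitrogen, and N7 stands at the other end of the azide. C5 is the alkyne carbon that bears the pyridine ring, and C9 is the terminal carbon with its hydrogen. Two bonds form, N3-C5 and N7-C9. The product carries a five-membered ring of three nitrogens and two carbons.

Now to the calculation, which follows the path from the separated molecules over the saddle point to the product. The path runs in one stage. Here the level is ωB97M-V/def2-TZVP//B3LYP-D3(BJ)/def2-SVP in the gas phase, energies are told in electronic energy and a barrier is measured from the separated molecules, save where something else is named. For the step as a whole, the calculation has a -70.0 kcal/mol reaction energy in electronic energy between the separate, relaxed molecules of the two sides at ωB97M-V/def2-TZVP//B3LYP-D3(BJ)/def2-SVP in the gas phase.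

Next comes the height of the climb, which the answer needs at several levels. The barrier in electronic energy above the separated molecules in the gas phase, always with the saddle point and the minima on both sides as optimised at B3LYP-D3(BJ)/def2-SVP, comes to 11.8 kcal/mol at B3LYP-D3(BJ)/def2-SVP, 18.1 kcal/mol at M06-2X/6-311+G(d,p), 17.1 kcal/mol at ωB97X-D/6-311+G(d,p), 16.0 kcal/mol at ωB97X-D/def2-SVP and 18.1 kcal/mol at ωB97M-V/def2-TZVP. The blind forecast of 25.0 kcal/mol for the barrier in electronic energy above the separated molecules at ωB97M-V/def2-TZVP//B3LYP-D3(BJ)/def2-SVP in the gas phase proved 6.9 kcal/mol too high.

The energy at the saddle point can be divided between the cost of bending the molecules and what their contact returns. The electronic distortion energy of partner A at B3LYP-D3(BJ)/def2-SVP in the gas phase, 20.1 kcal/mol, is larger than that of partner B, 7.8 kcal/mol. The same saddle point carries an electronic interaction energy of -16.2 kcal/mol between the two distorted partners at the transition state at B3LYP-D3(BJ)/def2-SVP in the gas phase.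

A continuum medium can be set in place of the gas phase, and toluene is the first to try. At B3LYP-D3(BJ)/def2-SVP, in electronic energy, a conductor-like polarizable continuum model of toluene in place of the gas phase raises the barrier, counted from the separated molecules, by 1.1 kcal/mol. With acetonitrile as the medium, the answer reads in the same form. At B3LYP-D3(BJ)/def2-SVP, in electronic energy, a conductor-like polarizable continuum model of acetonitrile in place of the gas phase raises the barrier, counted from the separated molecules, by 1.9 kcal/mol.

The geometry of the saddle point comes next, one new bond at a time. The optimised structure has N3-C5 at 2.30 Å at the transition state. The forecast of 2.30 Å for N3-C5 proved exactly right, which counts as a hit. For the other new bond, the structure has N7-C9 at 2.04 Å. The forecast of 2.12 Å for N7-C9 proved 0.08 Å too long, which counts as a hit. The finished ring has N3-C5 at 1.37 Å at the product end of the path and N7-C9 at 1.36 Å.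

Lengths alone leave open how much bonding has taken place, and bond orders answer that. By bond order is meant the Wiberg bond order in the IAO basis, by charge the IAO charge, at B3LYP-D3(BJ)/def2-SVP. The saddle point carries N3-C5 with a bond order of 0.22 at the transition state and N7-C9 with a bond order of 0.37. Inside the azide and the alkyne, the calculation has N8-N7 with a bond order of 2.09 and C5-C9 with a bond order of 2.47. N3-C5 has covered 18% of the way to its product bond order, and N7-C9 has covered 27% of the way to its product bond order. On average the two forming bonds stand at 23% of their change in bond order. The two forming bonds come with a synchronicity of 0.79 at the transition state. As for the place of the saddle point on the path, the blind forecast that the transition state would be central does not hold: this is an early transition state.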